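I look at the drawing: `C(CC(C)(O)C)CCc1ccc(cc1)C[CH2:3][C@@:4]1([CH3:5])[CH2:6][CH2:7][C@H:2]([OH:9])[CH2:1][CH2:8]1`. I begin at the tail. A carbon there carries methyl groups and a hydroxyl group. From that carbon, a chain of methylene groups runs to a benzene ring. I cross the ring to the opposite position. An unlabelled methylene leads on to C3, and C3 is bonded to C4. At C4 the walk reaches a saturated carbon ring. I trace it as C4-C8-C1-C2-C7-C6, and C6 bonds back to C4. That ring is the moving part.

What happens here is a cyclohexane ring moving out of its chair.

I list what sits on it. C4 is a quaternary carbon. It holds C3, the methyl carbon C5 and its ring neighbours C6 and C8. C2 sits across the ring from C4 and holds the hydroxyl oxygen O9. C1, C6, C7 and C8 are plain methylenes. Everything beyond C3 hangs from the ring as a single long arm, with the benzene ring and the tail alcohol far out along it.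

Both geometries and energies are those of a neural network potential named OrbMol v2.

The drawing leaves the shape open, so I ask. Which chair do I begin in? Is that chair the lower of the pair? What form does the ring reach? How deep is the pucker along the way?

The chair is the one in which C3 on C4 is axial, C5 on C4 is equatorial and O9 on C2 is axial. Whether this chair is the lower of the two was not computed. From the chair the ring goes over to a twist-boat. The ring's puckering amplitude goes from 0.55 Å in the chair to 0.55 Å at the top of the barrier and to 0.76 Å in the twist-boat.

Now I ask what the climb costs.

Energies are gas-phase electronic energy, measured from the starting form, except where stated.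

I find a barrier of 10.2 kcal/mol in electronic energy and a free energy barrier of 10.5 kcal/mol at 298 K (low modes treated after Grimme).

The path was followed from a single initial conformer.

I look from the other side, and the twist-boat sits behind a return barrier of 3.8 kcal/mol in electronic energy.

The potential aims to copy ωB97M-V in def2-TZVPD.

Counted from the start, the final form is 6.4 kcal/mol higher in electronic energy. In free energy at 298 K, end minus start is 6.3 kcal/mol.

This is the first leg of a ring inversion; the way on to the other chair was not computed.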